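`O=S(=O)(c1ccccc1)[N:4]=[N+:5]=[N-:1].N#CC[CH:8]=[CH2:3]`

Two bonds have to be made here, N4-C8 and N1-C3, and you can find both in the reaction as drawn: `O=S(=O)(c1ccccc1)[N:4]=[N+:5]=[N-:1].N#CC[CH:8]=[CH2:3]>>N#CC[C@H:8]1[N:4](S(=O)(=O)c2ccccc2)[N:5]=[N:1][CH2:3]1`. As drawn, from left to right, this step is a 1,3-dipolar cycloaddition of an azide to an alkene. Now read the left-hand side with me, atom by atom. The azide is a chain of three nitrogens, N4, N5 and N1. N4 is the atom that carries the phenylsulfonyl group, through a nitrogen-sulfur bond. N5 stands in the middle with a formal positive charge, and N1 stands at the free end with a formal negative charge. The alkene has two carbons for you to watch. C8 bears the cyanomethyl group and one hydrogen, and C3 is a methylene end. Now pair them up the way the labels tell you: N4 goes to C8, and N1 goes to C3. Draw those two lines and a ring of five atoms closes, running N4, N5, N1, C3, C8 and back to N4. Look also at C8-C3, which drops to a single bond, and at N4-N5, which drops to a single bond too. In the product as drawn, N5 and N1 share a double bond, and the phenylsulfonyl group and the cyanomethyl group stand on neighbouring ring atoms, N4 and C8. The cyano group and the phenyl ring are drawn alike on both sides.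

You need the ground rules for the path. The level is B3LYP-D3(BJ)/def2-SVP in the gas phase and the energies are given in electronic energy, unless something else is named; a barrier is counted from the complex of the two partners. By bond order is meant the Wiberg bond order in the IAO basis, by charge the IAO charge.

Now put your eye on N4-C8 and N1-C3: 1% into the stretch of the path in which the bonds change, the electronic energy at B3LYP-D3(BJ)/def2-SVP in the gas phase stands at 10.5 kcal/mol above the complex of the two partners; N4-C8 is 2.51 Å long (bond order 0.05), N1-C3 is 2.65 Å long (0.05).

Now for what is open: where does the transition state lie? The transition state comes at 46% of the stretch of the path in which the bonds change. And how high does it stand? The calculation gives a 20.0 kcal/mol barrier in electronic energy above the complex of the two partners at B3LYP-D3(BJ)/def2-SVP in the gas phase. Beside it stands a 24.7 kcal/mol barrier in electronic energy above the complex of the two partners at ωB97M-V/def2-TZVP//B3LYP-D3(BJ)/def2-SVP in the gas phase. How far have the two forming bonds come at that point? The two forming bonds have made 36% of their change in bond order at the transition state, on average: by that measure (under 40% early, over 60% late) it is early; where it lies on the way, in per cent of the stretch, is another measure. The path has a single stage.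

Come back to C8 and N4, and to C3 and N1: 74% into the stretch of the path in which the bonds change, the electronic energy at B3LYP-D3(BJ)/def2-SVP in the gas phase stands at 10.4 kcal/mol above the complex of the two partners; N4-C8 is 1.90 Å long (bond order 0.62), N1-C3 is 1.74 Å long (0.79). The point at 74% of that stretch is not the path's end: its energy stands 29.5 kcal/mol above the minimum at the product end of the path. The step has a reaction energy in electronic energy between the minima at the two ends of the path at B3LYP-D3(BJ)/def2-SVP in the gas phase that comes to -19.1 kcal/mol.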